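`FC(F)(F)[c:5]1nc[cH:9][n:7][n:2]1.Clc1ccccc1C[C:6]#[CH:3]`

For this step two bonds have to be made, C5-C6 and C9-C3, and two have to be broken, C5-N2 and N7-C9. As drawn, the whole change is `FC(F)(F)[c:5]1nc[cH:9][n:7][n:2]1.Clc1ccccc1C[C:6]#[CH:3]>>FC(F)(F)[c:5]1nc[cH:9][cH:3][c:6]1Cc1ccccc1Cl.[N:7]#[N:2]`. The ring partner is `FC(F)(F)[c:5]1nc[cH:9][n:7][n:2]1`: a six-membered ring with three nitrogen atoms in it, the trifluoromethyl group on C5 and a hydrogen on C9. N2 is bonded to C5, N7 is bonded to C9, and N2 and N7 are bonded to each other. Cut C5-N2 and N7-C9 and that pair comes away as dinitrogen, `N#N`.

The other partner is `[CH:3]#[C:6]Cc1ccccc1Cl`, a terminal alkyne: C3 carries the hydrogen, and C6 carries the methylene group that links it to the chlorophenyl ring. C6 goes to C5 and C3 goes to C9, so the two alkyne carbons take the place of N2 and N7 in a new six-membered ring. What comes out is `FC(F)(F)[c:5]1nc[cH:9][cH:3][c:6]1Cc1ccccc1Cl`, a pyridine with the trifluoromethyl group on C5 and the methylene group on the neighbouring C6.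

As drawn, from left to right, this step is a Diels-Alder reaction of a triazine or pyridazine with an alkyne in which dinitrogen leaves in the same kinetic step. From the saddle point the path followed at this level leads down to the aromatic ring and dinitrogen and passes the bicyclic adduct's geometry without stopping at a minimum.

That leaves three plain things to read off the path: its height, the place of the transition state, and the order in which the four bonds move. The setting, unless another is named: electronic energy, B3LYP-D3(BJ)/def2-SVP, the gas phase, with a barrier measured from the complex of the two partners. Bond orders are Wiberg bond orders in the IAO basis and charges are IAO charges.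

How high is the transition state? The calculation gives a barrier of 24.6 kcal/mol above the complex of the two partners, in electronic energy at B3LYP-D3(BJ)/def2-SVP in the gas phase. Beside it stands a barrier of 27.3 kcal/mol above the complex of the two partners, in electronic energy at ωB97M-V/def2-TZVP//B3LYP-D3(BJ)/def2-SVP in the gas phase.

Where does the transition state lie? The transition state comes at 16% of the stretch of the path in which the bonds change. Early or late is judged here by the bond orders: on average the four forming and breaking bonds have come 19% of their way at the transition state (early under 40%, late over 60%), which makes it early; the place on the way, in per cent of the stretch, is a second measure.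

The atoms to watch are C9 and C5, the ring carbons that pick up C3 and C6. The point at 24% of the stretch of the path in which the bonds change has an electronic energy at B3LYP-D3(BJ)/def2-SVP in the gas phase of 19.3 kcal/mol above the complex of the two partners, with 2.22 Å for C5-C6 (bond order 0.46), 1.86 Å for C9-C3 (0.66), 1.40 Å for C5-N2 (1.14), 1.43 Å for N7-C9 (1.10).

Next come C5-N2 and N7-C9, the two bonds that tie N2 and N7 to the ring. The point at 98% of that stretch has an energy of -64.3 kcal/mol, with 1.42 Å for C5-C6 (bond order 1.28), 1.41 Å for C9-C3 (1.37), 2.23 Å for C5-N2 (0.11), 2.30 Å for N7-C9 (0.10). The point at 98% of that stretch is not the path's end: its energy stands 35.0 kcal/mol above the minimum at the product end of the path. The step has a reaction energy of -99.3 kcal/mol between the minima at the two ends of the path, in electronic energy at B3LYP-D3(BJ)/def2-SVP in the gas phase.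

Do the four bonds change together or one after the other? Along the path C5-C6 changes before C5-N2, and along the path C9-C3 changes before N7-C9. Along the path N7-C9 and C5-N2 change together. The path runs in two stages through a single transition state, with no minimum between them.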